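What barrier, what lengths for the two new bonds and what place on the path belong to the transition state of the step `O=c1o[cH:6][c:9](-c2ccccc2)[cH:7][cH:8]1.CO[C:2]#[CH:4]>>CO[C:2]1=[CH:4][C@H:6]2OC(=O)[C@@H:8]1[CH:7]=[C:9]2c1ccccc1`?

At first sight the forecaster reasoned that the ring carbonyl drew electron density along the conjugated path of the pyrone. It concluded that C6 at the far end of that path was the most electrophilic terminus, and it thought C8 beside the carbonyl the less electrophilic one.

The step drawn here, read from left to right, is a Diels-Alder reaction of a 2-pyrone with an alkyne. Partner A is `O=c1[cH:8][cH:7][c:9](-c2ccccc2)[cH:6]o1`, which bears C6, C7, C8 and C9, and partner B is `[CH:4]#[C:2]OC`, which bears C2 and C4.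

As drawn, C6 carries the ring oxygen, C8 stands next to the carbonyl carbon, C9 bears the phenyl group and C2 bears the methoxy group. Two bonds form, C8-C2 and C6-C4, and C7-C9 rises to a double bond, while C2-C4 drops from a triple to a double bond and C8-C7 and C9-C6 drop to single bonds.

The forecaster reasoned that the methoxy group pushed density onto C4. It inferred that C4 would be the nucleophilic end and that C2 would carry the positive character. It judged C4 and C6 to be the natural pairing. The forecaster expected C6-C4 to be the shorter distance at the transition state, and it expected C8-C2 between the less matched atoms to be noticeably longer.

The forecaster argued that the main cost lay in disrupting the delocalized pyrone and in bending the linear alkyne toward the product geometry. The match between the partners should ease the barrier, but an alkyne should be a poorer dienophile than an alkene. The forecaster pictured a central transition state, neither very early nor product-like.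

What follows is electronic energy at ωB97M-V/def2-TZVP on geometries from B3LYP-D3(BJ)/def2-SVP in the gas phase wherever nothing else is named, with each barrier counted from the complex of the two partners. The path has a single stage.

The height of the step is the next question. On the geometries optimised at B3LYP-D3(BJ)/def2-SVP, the saddle point's and those of the minima on both sides, the barrier in electronic energy above the complex of the two partners in the gas phase comes to 25.1 kcal/mol at B3LYP-D3(BJ)/def2-SVP, 26.0 kcal/mol at M06-2X/6-31G(d), 22.1 kcal/mol at PBE0-D3(BJ)/def2-TZVP, 29.1 kcal/mol at ωB97X-D/def2-TZVP and 27.1 kcal/mol at ωB97M-V/def2-TZVP. The blind forecast of 23.0 kcal/mol for the barrier in electronic energy above the complex of the two partners at ωB97M-V/def2-TZVP//B3LYP-D3(BJ)/def2-SVP in the gas phase came out 4.1 kcal/mol too low.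

Across the whole step the calculation has a reaction energy in electronic energy between the minima at the two ends of the path at ωB97M-V/def2-TZVP//B3LYP-D3(BJ)/def2-SVP in the gas phase that comes to -45.8 kcal/mol. As to the cost of reshaping the two molecules, the electronic distortion energy of partner B at B3LYP-D3(BJ)/def2-SVP in the gas phase, 13.5 kcal/mol, is smaller than that of partner A, 17.3 kcal/mol. Against that cost stands an electronic interaction energy of -13.9 kcal/mol between the two distorted partners at the transition state at B3LYP-D3(BJ)/def2-SVP in the gas phase. In the frontier orbitals, the gap from the HOMO of partner B to the LUMO of partner A at B3LYP-D3(BJ)/def2-SVP, 4.7 eV, is smaller than the gap from the HOMO of partner A to the LUMO of partner B at B3LYP-D3(BJ)/def2-SVP, 7.7 eV.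

Then comes the geometry of the saddle point, bond by bond. The optimised structure has a C8-C2 distance of 2.37 Å at the transition state. The forecast of 2.55 Å for C8-C2 came out 0.18 Å too long. The other forming bond appears with a C6-C4 distance of 2.16 Å. The forecast of 2.12 Å for C6-C4 came out 0.04 Å too short, which counts as a hit. Beside these stand a C8-C2 distance of 1.52 Å at the product end of the path and a C6-C4 distance of 1.52 Å.

The charges are IAO charges and the bond orders are of Wiberg's kind, in the IAO basis, at B3LYP-D3(BJ)/def2-SVP. At the saddle point the calculation has C8-C2 with a bond order of 0.24 at the transition state and C6-C4 with a bond order of 0.36. The ring of partner A shows C7-C9 with a bond order of 1.37, C8-C7 with a bond order of 1.46 and C9-C6 with a bond order of 1.32. Partner B has C2-C4 with a bond order of 2.35. C8-C2 has made 25% of its change in bond order, and C6-C4 has made 36% of its change in bond order. The two forming bonds have made 30% of their change in bond order on average. As to the place of the saddle point on the path, the blind forecast that the transition state would be central does not hold: the transition state is early.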